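`O=[S@@:4](c1ccoc1)[O:8][CH2:7][C:1]#[CH:6]`

A: Start at the sulfur, S4. It carries a furan ring, a doubly bonded oxygen and the singly bonded O8. O8 is joined to the methylene carbon C7, and C7 sits on the alkyne carbon C1. The other alkyne carbon, C6, bears the terminal hydrogen.

B: Then draw the step from left to right.

A: It runs `O=[S@@:4](c1ccoc1)[O:8][CH2:7][C:1]#[CH:6]>>O=[S@:4](c1ccoc1)([CH:6]=[C:1]=[CH2:7])=[O:8]`.

A: As drawn, from left to right, this step is a [2,3] rearrangement of a propargyl sulfinate to an allenyl sulfone.

B: What has to change between the two drawings?

A: C6-S4 forms and C7-O8 breaks. C1-C7 rises to a double bond, and so does O8-S4. C6-C1 goes from a triple to a double bond. The sulfur ends up with two doubly bonded oxygens and the three-carbon chain attached through C6.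

B: And what connects those two structures?

A: A saddle point, at which the reacting atoms S4, O8, C7, C1 and C6 form a ring of five atoms. It and the minima on both sides were optimised at B3LYP-D3(BJ)/def2-SVP, in the gas phase. Each further level is a single point on those structures.

B: So two questions are open. How high is the barrier, and how far does its number differ from level to level? Does the product lie below the reactant at each level, and by how much?

A: We begin with the level of the optimisation. Here, unless something else is named, an energy here is an electronic energy at B3LYP-D3(BJ)/def2-SVP in the gas phase, and a barrier is counted from the reactant at its lowest located minimum. The calculation gives a barrier of 32.4 kcal/mol at B3LYP-D3(BJ)/def2-SVP in the gas phase, in electronic energy, above the reactant at its lowest located minimum. For the whole step it gives a -2.1 kcal/mol reaction energy at B3LYP-D3(BJ)/def2-SVP in the gas phase, in electronic energy, between the reactant and the product, each at its lowest located minimum.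

B: Keep the basis set and change the functional.

A: That single point yields a barrier of 28.0 kcal/mol at PBE0-D3(BJ)/def2-SVP//B3LYP-D3(BJ)/def2-SVP in the gas phase, in electronic energy, above the reactant at its lowest located minimum. Beside it stands a -6.2 kcal/mol reaction energy at PBE0-D3(BJ)/def2-SVP//B3LYP-D3(BJ)/def2-SVP in the gas phase, in electronic energy, between the reactant and the product, each at its lowest located minimum. With B3LYP-D3(BJ)/def2-SVP as the reference, PBE0-D3(BJ)/def2-SVP//B3LYP-D3(BJ)/def2-SVP gives a barrier, counted from the reactant at its lowest located minimum, that is 4.4 kcal/mol lower, in electronic energy in the gas phase.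

B: Now change the basis set as well.

A: The next single point yields a barrier of 28.2 kcal/mol at ωB97M-V/def2-TZVP//B3LYP-D3(BJ)/def2-SVP in the gas phase, in electronic energy, above the reactant at its lowest located minimum. With it comes a -14.9 kcal/mol reaction energy at ωB97M-V/def2-TZVP//B3LYP-D3(BJ)/def2-SVP in the gas phase, in electronic energy, between the reactant and the product, each at its lowest located minimum. With B3LYP-D3(BJ)/def2-SVP as the reference, ωB97M-V/def2-TZVP//B3LYP-D3(BJ)/def2-SVP gives a barrier, counted from the reactant at its lowest located minimum, that is 4.2 kcal/mol lower, in electronic energy in the gas phase.

B: And the remaining level, with its own basis set?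

A: There the computed value is a barrier of 33.6 kcal/mol at ωB97X-D/6-311+G(d,p)//B3LYP-D3(BJ)/def2-SVP in the gas phase, in electronic energy, above the reactant at its lowest located minimum. The step as a whole comes to a -5.0 kcal/mol reaction energy at ωB97X-D/6-311+G(d,p)//B3LYP-D3(BJ)/def2-SVP in the gas phase, in electronic energy, between the reactant and the product, each at its lowest located minimum. With B3LYP-D3(BJ)/def2-SVP as the reference, ωB97X-D/6-311+G(d,p)//B3LYP-D3(BJ)/def2-SVP gives a barrier, counted from the reactant at its lowest located minimum, that is 1.2 kcal/mol higher, in electronic energy in the gas phase.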